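`Fc1cccc([C:4]([CH:5]=[C:10]=[O:6])=[O:8])c1.C[C:3]#[C:7]C`

The bonds to be made are O8-C3 and C10-C7, in the step drawn as `Fc1cccc([C:4]([CH:5]=[C:10]=[O:6])=[O:8])c1.C[C:3]#[C:7]C>>C[c:3]1[o:8][c:4](-c2cccc(F)c2)[cH:5][c:10](=[O:6])[c:7]1C`. As drawn, from left to right, this step is a [4+2] cycloaddition of an alpha-oxoketene with an alkyne to a 4H-pyran-4-one.

What are the molecules on the two sides? One reactant, `[O:6]=[C:10]=[CH:5][C:4](=[O:8])c1cccc(F)c1`, is the alpha-oxoketene. Its C4 is a ketone carbon, double-bonded to O8, and it carries a phenyl ring with a fluorine at the meta position. C4 is joined to C5, which bears one hydrogen and is double-bonded to the ketene carbon C10, and C10 is double-bonded to O6. The other reactant, `C[C:3]#[C:7]C`, is the alkyne, with C3 and C7 joined by a triple bond and a methyl group on each of them. The product, `Cc1oc(-c2cccc(F)c2)cc(=O)c1C`, unites all the atoms of both reactants in one molecule with a ring of six members.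

Which connections are new, and which are gone? O8-C3 joins the ketone oxygen to one alkyne carbon, and C10-C7 joins the ketene carbon to the other. No pair of bonded atoms is parted.

What becomes of the old bonds as drawn? C4-O8 drops to a single bond, and C4-C5 rises to a double bond. C5-C10 drops to a single bond. C3-C7 drops to a double bond.

Where do the atoms stand in the product? The ring runs O8, C3, C7, C10, C5, C4 and back to O8. O8, a ketone oxygen in the reactant, links C3 and C4 in the product, and the ketone group of the product is at C10, with O6 as its oxygen.

One set of geometries, optimised at B3LYP-D3(BJ)/def2-SVP, serves both levels; all energies are electronic energies in the gas phase; reaction energies are differences between the separate, relaxed molecules of the two sides. At B3LYP-D3(BJ)/def2-SVP this step's reaction energy is -61.3 kcal/mol; at B3LYP-D3(BJ)/def2-TZVP it is -53.7 kcal/mol; the shift is +7.6 kcal/mol. Over 277 counted steps of this class, the shift has a median of +7.7 kcal/mol, eight of ten from +7.0 kcal/mol to +8.8 kcal/mol; this step, one of those counted, lies inside that span. On a further step of the class, add 7.7 kcal/mol to the value at B3LYP-D3(BJ)/def2-SVP, and the result estimates its reaction energy at B3LYP-D3(BJ)/def2-TZVP, usually to within 1.1 kcal/mol, as far as that span reaches from the median; such a margin covers the move from one level to the other and says nothing of the error left at the second. Worked on this step, -61.3 kcal/mol plus 7.7 kcal/mol makes -53.6 kcal/mol; the value computed at B3LYP-D3(BJ)/def2-TZVP is -53.7 kcal/mol, 0.1 kcal/mol away, inside the margin.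

How often such an estimate holds was counted on some computed cases of the class; for further cases it may hold less often.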